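Look at the reacting atoms of this reaction and at what each one carries: `CN(C)C(=O)[C:4]#[N+:3][S-:8].CC(C)(C)[C:2]#[CH:9]>>CN(C)C(=O)[c:4]1[n:3][s:8][cH:9][c:2]1C(C)(C)C`. Start on the left, with the nitrile sulfide `CN(C)C(=O)[C:4]#[N+:3][S-:8]`. Its three reacting atoms form a chain: C4, N3, S8. What sits on C4? A dimethylamide group, attached through its carbonyl carbon, and the amide nitrogen holds two methyl groups. N3 carries no group at all: it stands between C4 and S8 and bears a formal plus charge. S8 closes the chain, with a formal minus charge and no substituent.

Now the partner. What do you find on the alkyne `[CH:9]#[C:2]C(C)(C)C`? C2 carries a tert-butyl group, whose quaternary carbon is bonded directly to C2 and holds three methyl groups. C9 carries a hydrogen and nothing else. You now have a substituent on one carbon of the alkyne and a plain hydrogen on the other.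

The step drawn here, read from left to right, is a 1,3-dipolar cycloaddition of a nitrile sulfide to an alkyne.

What changes between the two sides? Two bonds form, and you can read both off the labels. C4-C2 is a new bond, and it joins the carbon with the amide group to the carbon with the tert-butyl group. S8-C9 is the other new bond, and it joins the sulfur to the carbon with the hydrogen. Neither partner loses an atom, and no bond is drawn as broken. C4-N3 is drawn as a triple bond on the left and as a ring bond on the right. The same holds for C2-C9, the triple bond of the alkyne. The connection between nitrogen and sulfur stands on both sides as drawn, and the formal charges on N3 and S8 are gone on the right.

The product `CN(C)C(=O)[c:4]1[n:3][s:8][cH:9][c:2]1C(C)(C)C` has a five-membered ring of three carbons, one nitrogen and one sulfur. Walk round it and you meet C4, N3, S8, C9, C2, and then C4 again. The amide group and the tert-butyl group stand on neighbouring ring carbons, and the hydrogen stands on the ring carbon bonded to sulfur.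

How far a bond has come means the share that it has made of its change in Wiberg bond order between the path's two ends; energies are electronic, at B3LYP-D3(BJ)/def2-SVP, in the gas phase, counted from the complex of the two partners. 16.4 kcal/mol is the barrier, -72.4 kcal/mol the reaction energy. The saddle point has C4-C2 at 2.39 Å (bond order 0.23) and S8-C9 at 2.66 Å (bond order 0.25). There the two forming bonds have come 20% of their way on the mean; in its class, 205 steps computed alike, the median is 18% and eight of ten lie between 16% and 20%: this step lies at the upper edge of that span, within a point of its end. Up to a reaction energy of -75.4 kcal/mol, their median, these steps make up the more downhill half, with saddle points at a median of 17%; the other half at 19%: in this class the bonds have come less far at the saddle points of the more downhill steps; this step is of the less downhill half. Taken class by class, 87 classes computed alike: the classes' saddle points lie at a median of 27% in the third with the most downhill median reaction energies (-107.9 kcal/mol to -31.5 kcal/mol), 39% in the middle third, 51% in the third at the uphill end (-9.5 kcal/mol to +39.7 kcal/mol); this step's class, at -75.4 kcal/mol, belongs to the first third; for related steps textbooks know this direction, the more downhill the earlier the saddle point, as the Hammond postulate. Eight of ten or more of the steps of this step's class keep within 2 points of its median; allow for as much on a next step of the class; less far the more downhill that next step is. With the geometries unchanged, a better level, ωB97M-V/def2-TZVP, gives this step a reaction energy of -81.5 kcal/mol. At ωB97M-V/def2-TZVP the median reaction energy for this step's class would be about -83 kcal/mol in place of -75.4 kcal/mol.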